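`COCc1ccc(/[N:5]=[CH:6]/[C:8](C)=[N+:1]=[N-:9])cc1`

Which bonds have to be made and broken among N5, C6, C8, N1 and N9? Here is the step as drawn: `COCc1ccc(/[N:5]=[CH:6]/[C:8](C)=[N+:1]=[N-:9])cc1>>COCc1ccc(-[n:5]2[cH:6][c:8](C)[n:1][n:9]2)cc1`. The step drawn here, read from left to right, is a ring closure of an alpha-diazoimine to a 1,2,3-triazole.

Start on the left, with one open chain. At its one end you see a benzene ring with a methoxymethyl group para to N5. N5 is an imine nitrogen: it bears that ring and has a double bond to C6. C6 bears one hydrogen and is joined by a single bond to C8. C8 bears a methyl group and is the carbon of the diazo group, with a double bond to N1. N1 carries the positive formal charge and has a double bond to N9, the terminal nitrogen, which carries the negative one.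

What does the drawing demand of you? N9 has to reach N5: N5-N9 forms, and that is the one new bond, with none breaking outright. And the bonds along the chain? N5-C6 drops to a single bond, C6-C8 rises to a double bond, and C8-N1 drops to a single bond. N1-N9 is drawn double on the left and stands between two ring nitrogens on the right.

The product carries a new five-membered ring of three nitrogens and two carbons. In it N5 bears the benzene ring, C6 its hydrogen and C8 its methyl group, while N1 and N9 bear no substituent, and the formal charges are gone.

Geometries from B3LYP-D3(BJ)/def2-SVP; on them electronic energies in the gas phase, barriers from the minimum at the reactant end of the path. This step's barrier reads 6.6 kcal/mol at B3LYP-D3(BJ)/def2-SVP and 8.9 kcal/mol at ωB97M-V/def2-TZVP, a move by +2.3 kcal/mol. Of its class 31 steps are computed alike: for them that move has a median of +2.3 kcal/mol, and eight of ten lie between +2.1 kcal/mol and +2.3 kcal/mol: this step lies at the upper edge of that span. For a next step of this class computed alike: add the class's median to the barrier at B3LYP-D3(BJ)/def2-SVP and allow for 0.2 kcal/mol: in eight of ten or more of these steps the sum lay that near the barrier at ωB97M-V/def2-TZVP. For this step too the sum came within the allowance: 8.9 kcal/mol, 0.0 kcal/mol from its barrier at ωB97M-V/def2-TZVP; with nothing added the two barriers lie 2.3 kcal/mol apart; this step is itself among the 31 steps counted.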